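What can be read off the drawing alone, with nothing yet taken on trust? The reactant `C#C[c:3]1[o:5][cH:6][cH:4][cH:7]1` is a ring of five atoms, one oxygen and four carbons. C3 carries an ethynyl group and is bonded to O5 on one side and to C7 on the other. C7 and C4 are neighbours, each with one hydrogen, and the hydrogen on C4 is H4. C6 closes the ring between C4 and O5. The product `C#C[C:3](=[O:5])[CH2:7][C:4]#[CH:6]` is an open chain, with a carbonyl group at C3, a methylene group at C7 and a terminal alkyne made of C4 and C6. The list of changes can then be written down. C7-H4 forms. C4-H4 breaks. C6-O5 breaks. C3-O5 rises to a double bond. The reacting atoms form a ring of six atoms at the transition state.

What would someone say who had only these structures? The forecaster reasoned that the hydrogen shift would come ahead of the ring opening. It pictured H4 largely handed over to C7 at the top, with carbene-like character at C4, and it expected C6-O5 to be only stretched there. The cleavage of the ring bond and the making of the triple bond should then be completed beyond the top, so the forecaster expected two stages over a single barrier. The saddle point was expected to be central between the two end geometries. For the height, the forecaster thought that the cost would come from the lost stabilisation of the ring and from the weakening of the carbon-oxygen bond. It reasoned that the conjugating ethynyl group would lower this cost somewhat.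

Two conventions have to be fixed ahead of any number. For the energies, the level is B3LYP-D3(BJ)/def2-SVP in the gas phase and the energies are given in electronic energy, unless something else is named; a barrier is counted from the minimum at the reactant end of the path. For the bonds, by bond order is meant the Wiberg bond order in the IAO basis.

Where is the top of the path, and where does H4 stand there? The computed path shows that at 21% of the stretch of the path in which the bonds change the electronic energy at B3LYP-D3(BJ)/def2-SVP in the gas phase is 90.8 kcal/mol above the minimum at the reactant end of the path, with C7-H4 at 1.19 Å (bond order 0.59), C4-H4 at 1.47 Å (0.26), C6-O5 at 1.38 Å (1.08). The thing to check at this point is the ring bond beside the two bonds to hydrogen: C7-H4 is further along than C6-O5 at the transition state.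

How high is that top? The path's own level gives a barrier of 90.8 kcal/mol in electronic energy above the minimum at the reactant end of the path at B3LYP-D3(BJ)/def2-SVP in the gas phase. A single-point energy on the same geometry yields a barrier of 90.0 kcal/mol in electronic energy above the minimum at the reactant end of the path at ωB97M-V/def2-TZVP//B3LYP-D3(BJ)/def2-SVP in the gas phase. On the height, the blind forecast of 66.0 kcal/mol for the barrier in electronic energy above the minimum at the reactant end of the path at B3LYP-D3(BJ)/def2-SVP in the gas phase came out 24.8 kcal/mol too low.

Next comes the position of the saddle point. The blind forecast that the transition state would be central holds: judged by how far the bond changes have come, the transition state is central.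

What remains to be looked at beyond the top is C6-O5, and the place to look is the product end of the stretch. There at 99% of the stretch of the path in which the bonds change the electronic energy at B3LYP-D3(BJ)/def2-SVP in the gas phase is 69.9 kcal/mol above the minimum at the reactant end of the path, with C7-H4 at 1.11 Å (bond order 0.91), C4-H4 at 2.18 Å (0.00), C6-O5 at 2.05 Å (0.18).

How far apart on the path do the hydrogen shift and the ring opening lie? In the calculation C7-H4 is half changed at 16% of the stretch of the path in which the bonds change, and C6-O5 is half changed at 69% of that stretch. Now the sequence: the blind forecast that C7-H4 would change before C6-O5 along the path holds: along the path C7-H4 changes before C6-O5.

One question is left, whether a minimum interrupts the path. The forecast that the path would run in two stages holds: the path runs in two stages through a single transition state, with no minimum between them.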